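`COC[C:4]1=[CH:3][C@@:7]2(C)[N:9]=[N:10][C@@H:5]1[N:6]=[N:11]2`

Two bonds have to break, C7-N11 and N6-C5, in `COC[C:4]1=[CH:3][C@@:7]2(C)[N:9]=[N:10][C@@H:5]1[N:6]=[N:11]2>>COC[c:4]1[cH:5][n:10][n:9][c:7](C)[cH:3]1.[N:6]#[N:11]`. The step drawn here, read from left to right, is a retro-Diels-Alder loss of dinitrogen from the bicyclic adduct of an azine and an alkyne.

The reactant `COC[C:4]1=[CH:3][C@:7]2(C)[N:11]=[N:6][C@H:5]1[N:10]=[N:9]2` is a cage with two bridgehead carbons, C5 and C7, joined by three bridges of two atoms each. One bridge is the carbon pair C4 and C3, double-bonded to each other, with C4 next to C5 and C3 next to C7. The second is the nitrogen pair N10 and N9, also double-bonded, with N10 on C5 and N9 on C7. The third is the nitrogen pair N6 and N11, double-bonded as well, with N6 on C5 and N11 on C7. C5 carries a hydrogen and C7 a methyl group; C4 carries the methoxymethyl group and C3 a hydrogen.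

The third bridge leaves as dinitrogen, `[N:6]#[N:11]`, and N11-N6 rises to a triple bond. The product `COC[c:4]1[cH:5][n:10][n:9][c:7](C)[cH:3]1` is a pyridazine, a six-membered ring of C3, C4, C5, N10, N9 and C7. C7-N9, C7-C3, C5-N10 and C5-C4 each gain double-bond character, and N10-N9 drops to a single bond in the alternating drawing of that ring. C7 now bears N9, C3 and the methyl group; C5 bears N10, C4 and a hydrogen.

In this class one molecule passes through the saddle point; its barriers here are measured from the reactant at its lowest located minimum, at B3LYP-D3(BJ)/def2-SVP, on that level's own geometries and harmonic frequencies, the gas ideal at 1 atm, 298.15 K. To the electronic barrier are added the changes in zero-point energy and thermal enthalpy and the entropy term, which is minus the temperature times the change in entropy. On this step a correction of -0.8 kcal/mol links the electronic barrier, 1.1 kcal/mol, to the barrier in free energy, 0.3 kcal/mol. Over 53 counted steps of the class: a median correction of -0.8 kcal/mol, -1.0 kcal/mol to -0.7 kcal/mol for four in five; this step's correction lies inside that range. To estimate a further step of this class, take 0.8 kcal/mol off its electronic barrier and expect to be within 0.2 kcal/mol, as for at least four in five counted steps. Applied here the rule yields 0.3 kcal/mol, the calculation 0.3 kcal/mol; that leaves 0.0 kcal/mol, which is inside the margin.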